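`O=[C:9]1[O:5][CH2:3][C@H:7]1OC(F)(F)F>>O=[C:9]=[O:5].FC(F)(F)O[CH:7]=[CH2:3]`

`O=[C:9]1[O:5][CH2:3][C@@H:7]1c1ncco1>>O=[C:9]=[O:5].c1coc([CH:7]=[CH2:3])n1`

Taken from left to right as drawn, each of the two reactions is a loss of carbon dioxide from a beta-lactone ([2+2] cycloreversion to an alkene).

The two structures differ at a single position: the trifluoromethoxy member carries a trifluoromethoxy group on C7, and the oxazol-2-yl member carries an oxazol-2-yl group there. The left-hand side of each reaction is one molecule, a four-membered lactone ring of three carbons and one oxygen, with a carbonyl oxygen outside the ring. Within that ring, C9 is the carbonyl carbon, O5 the ring oxygen, C3 a methylene carbon, and C7 the carbon that bears the varied group. The right-hand side of each reaction is two molecules: carbon dioxide, built on C9 and O5, and a monosubstituted alkene, built on C7 and C3. In both members, C7-C9 breaks and C3-O5 breaks. C7-C3 rises to a double bond, and O5-C9 rises to a double bond. The trifluoromethoxy group is attached to C7 through its oxygen, and the oxazol-2-yl group through the ring carbon between its nitrogen and its oxygen. On the left-hand side, the varied group stands directly on C7, an atom whose bonds change. On the right-hand side, it stands on the same atom, now an alkene carbon, and the carbon dioxide carries no part of it.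

The reaction energies compared come from the single level B3LYP-D3(BJ)/def2-SVP, for the gas phase; the structures of reactants and products were optimised once, at B3LYP-D3(BJ)/def2-SVP, and their harmonic frequencies come from that level too; for both members the reaction energy is taken between the separate, relaxed molecules of the two sides, right-hand side less left-hand side; a difference of 1.0 kcal/mol or less is too close to call; above that, the lower reaction energy is the more negative or less positive one; each free energy is that of ideal gases at 1 atm and 298.15 K; both reactions split one molecule into two; the entropy gained with the new free motion enters only the free energy, with a minus sign.

The trifluoromethoxy member has a reaction energy of -16.7 kcal/mol in electronic energy, the oxazol-2-yl member one of -15.5 kcal/mol; the two differ by 1.2 kcal/mol, with the trifluoromethoxy member the lower.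

The reaction energies in free energy are -30.8 kcal/mol (the trifluoromethoxy member) and -28.8 kcal/mol (the oxazol-2-yl member); the difference comes to 2.0 kcal/mol, and the lower value belongs to the trifluoromethoxy member.

On paper, the oxazol-2-yl member's reaction forwards and the trifluoromethoxy member's backwards add up to an exchange, whose energy is the oxazol-2-yl member's reaction energy less the trifluoromethoxy member's.

From electronic energy to free energy, -14.1 kcal/mol is the shift of the trifluoromethoxy member's reaction energy and -13.3 kcal/mol that of the oxazol-2-yl member's; with its sign, the difference is +1.2 kcal/mol before and +2.0 kcal/mol after the change, 0.8 kcal/mol apart.

For 196 counted pairs from 106 reactions of the class, 0.4 kcal/mol is the median size of a difference's change, 13.7 kcal/mol that of a reaction energy's shift; in eight pairs out of ten the change is 0.7 kcal/mol or less; a lower member can be named in electronic energy in 140 pairs: in free energy the same member is lower in 133, the other in none, and the call is too close in 7; the pairs counted for the class include this pair.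

For a pair of the class that was not counted, take the difference as it stands in electronic energy and use that value in free energy: eight pairs out of ten stay within 0.7 kcal/mol; in 133 of the 140 ranked pairs the lower member stays the same; for a single reaction energy the median shift is 13.7 kcal/mol: at least twice a difference's 0.4 kcal/mol; agreement between the two settings is counted; the accuracy of the harmonic treatment is a separate matter.

Carried over unchanged, this pair's difference would be off by 0.8 kcal/mol, outside the 0.7 kcal/mol allowed; in electronic energy as in free energy, the lower reaction energy belongs to the trifluoromethoxy member.

How often such an estimate holds was counted on some computed cases of the class; for further cases it may hold less often.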